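As drawn, `[C-:2]#[N+:9][C:3](F)(F)F` has the trifluoromethyl group on nitrogen: C3, with its three fluorines, sits on N9, and N9 is triply bonded to the terminal carbon C2. The formal charges are positive on N9 and negative on C2. In `[N:9]#[C:2][C:3](F)(F)F` the same group sits on C2, the triple bond to N9 remains, and no formal charge is left. C3-C2 forms and C3-N9 breaks, so the trifluoromethyl group passes from one end of the triple bond to the other.

The forecaster pictured C3 bridging N9 and C2 at the saddle point. It reasoned that the bridging carbon would have carbocation-like character. Three fluorines should pull electron density from C3 and make it a poor bridging group. The forecaster expected a barrier above that of the simple alkyl case. The forecaster also expected the reaction to run downhill. The product would have a true carbon-nitrogen triple bond with no charge separation. The new carbon-carbon bond should be stronger than the lost carbon-nitrogen bond.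

Throughout, barriers are counted from the reactant at its lowest located minimum; unless something else is named they are given in electronic energy, in the gas phase, at ωB97M-V/def2-TZVP//B3LYP-D3(BJ)/def2-SVP. For the shift of C3, the calculation gives a 48.3 kcal/mol barrier in electronic energy above the reactant at its lowest located minimum at ωB97M-V/def2-TZVP//B3LYP-D3(BJ)/def2-SVP in the gas phase. The blind forecast of 44.0 kcal/mol for the barrier in electronic energy above the reactant at its lowest located minimum at ωB97M-V/def2-TZVP//B3LYP-D3(BJ)/def2-SVP in the gas phase came out 4.3 kcal/mol too low. The two sides of the reaction stand apart by a reaction energy of -11.9 kcal/mol in electronic energy between the separate, relaxed molecules of the two sides at ωB97M-V/def2-TZVP//B3LYP-D3(BJ)/def2-SVP in the gas phase. The blind forecast of -25.0 kcal/mol for the reaction energy in electronic energy between the separate, relaxed molecules of the two sides at ωB97M-V/def2-TZVP//B3LYP-D3(BJ)/def2-SVP in the gas phase came out 13.1 kcal/mol too low.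

The saddle point stays the same while the kind of energy changes. Zero-point energy comes first, with a 46.7 kcal/mol barrier in electronic energy with zero-point energy above the reactant at its lowest located minimum at ωB97M-V/def2-TZVP//B3LYP-D3(BJ)/def2-SVP in the gas phase. Enthalpy comes next, with a 46.7 kcal/mol barrier in enthalpy above the reactant at its lowest located minimum at ωB97M-V/def2-TZVP//B3LYP-D3(BJ)/def2-SVP in the gas phase. The harmonic treatment yields a 45.8 kcal/mol barrier in free energy (harmonic, 1 atm) above the reactant at its lowest located minimum at ωB97M-V/def2-TZVP//B3LYP-D3(BJ)/def2-SVP in the gas phase, and the treatment of the low modes yields a 46.1 kcal/mol barrier in free energy (low modes after Grimme, 1 atm) above the reactant at its lowest located minimum at ωB97M-V/def2-TZVP//B3LYP-D3(BJ)/def2-SVP in the gas phase. A standard state fixes the concentration or pressure to which a free energy refers, and for a dissolved species that reference is a concentration. Referred to such a concentration, the calculation has a 45.8 kcal/mol barrier in free energy (harmonic, 1 M) above the reactant at its lowest located minimum at ωB97M-V/def2-TZVP//B3LYP-D3(BJ)/def2-SVP in the gas phase, and beside it a 46.1 kcal/mol barrier in free energy (low modes after Grimme, 1 M) above the reactant at its lowest located minimum at ωB97M-V/def2-TZVP//B3LYP-D3(BJ)/def2-SVP in the gas phase.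

The optimised geometries can also be kept while the method changes. Across the methods, the barrier in electronic energy above the reactant at its lowest located minimum in the gas phase, always with the saddle point and the minima on both sides as optimised at B3LYP-D3(BJ)/def2-SVP, comes to 54.0 kcal/mol at B3LYP-D3(BJ)/def2-SVP, 51.3 kcal/mol at ωB97X-D/6-311+G(d,p), 50.7 kcal/mol at ωB97X-D/def2-TZVP and 48.3 kcal/mol at ωB97M-V/def2-TZVP. Step by step, going from B3LYP-D3(BJ)/def2-SVP to ωB97X-D/6-311+G(d,p)//B3LYP-D3(BJ)/def2-SVP, in electronic energy in the gas phase, lowers the barrier, counted from the reactant at its lowest located minimum, by 2.7 kcal/mol. For the triple-zeta basis, going from B3LYP-D3(BJ)/def2-SVP to ωB97X-D/def2-TZVP//B3LYP-D3(BJ)/def2-SVP, in electronic energy in the gas phase, lowers the barrier, counted from the reactant at its lowest located minimum, by 3.3 kcal/mol.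

The medium remains. Going from the gas phase to a conductor-like polarizable continuum model of acetonitrile at B3LYP-D3(BJ)/def2-SVP, in electronic energy, moves the barrier, counted from the reactant at its lowest located minimum, by 0.4 kcal/mol, which counts as about the same, and going from the gas phase to the SMD (solvation model based on density) continuum model of acetonitrile at B3LYP-D3(BJ)/def2-SVP, in electronic energy, moves the barrier, counted from the reactant at its lowest located minimum, by 0.2 kcal/mol, which counts as about the same. Going from the gas phase to a conductor-like polarizable continuum model of toluene at B3LYP-D3(BJ)/def2-SVP, in electronic energy, moves the barrier, counted from the reactant at its lowest located minimum, by 0.2 kcal/mol, which counts as about the same, and going from the gas phase to the SMD (solvation model based on density) continuum model of toluene at B3LYP-D3(BJ)/def2-SVP, in electronic energy, moves the barrier, counted from the reactant at its lowest located minimum, by 0.2 kcal/mol, which counts as about the same.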